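Look at what the forecaster had in front of it: the structures, the bonds that change, the level, the medium and the question asked. It had no number of the calculation. Here is the step as drawn: `Clc1ccc([N:6]=[N+:3]=[N-:5])cc1.COC(=O)[CH:1]=[CH2:8]>>COC(=O)[C@H:1]1[N:5]=[N:3][N:6](c2ccc(Cl)cc2)[CH2:8]1`.

The step drawn here, read from left to right, is a 1,3-dipolar cycloaddition of an azide to an alkene.

Partner A is `[N-:5]=[N+:3]=[N:6]c1ccc(Cl)cc1`, which bears N3, N5 and N6, and partner B is `[CH2:8]=[CH:1]C(=O)OC`, which bears C1 and C8.

Read the drawing with me. N6 carries the chlorophenyl ring, C1 carries the ester group, and C8 is the methylene end of the alkene. Two new bonds form, N6-C8 and N5-C1, so a ring of five atoms closes.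

Now put yourself in the forecaster's seat. How high should the barrier be? The forecaster reasoned that the ester group on partner B should lower the barrier somewhat against a plain alkene, yet it judged that the climb would remain steep. What about the two forming bonds? The forecaster reasoned that N6 would be the more nucleophilic azide nitrogen and that C8 would be the electrophilic end of the alkene. It expected N6-C8 to be the shorter of the two distances at the saddle point, and it expected N5-C1 to be considerably longer. And how far along should the saddle point be? The forecaster reasoned that it would come before much of either bond had formed, and it concluded that the transition state would be early.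

Now turn to the calculation. The saddle point has a single imaginary frequency of 374i cm-1, and along the path the bonds change in one stage. At the transition state the reacting atoms form a ring of five atoms, and the shape is s-cis: the oxygen of the carbonyl group on C1 stands on the same side of its bond to C1 as the double bond C8-C1.

Take the bonds one at a time. What do you find for the bond to the aryl-bearing nitrogen? The optimised structure has an N6-C8 distance of 2.06 Å at the transition state, beside an N6-C8 distance of 1.46 Å at the product end of the path.

The blind forecast of 2.16 Å for N6-C8 at the transition state proved 0.10 Å too long, which counts as a hit.

And the bond to the ester-bearing carbon? Here you meet an N5-C1 distance of 2.21 Å, beside an N5-C1 distance of 1.50 Å at the product end of the path.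

The blind forecast of 2.42 Å for N5-C1 at the transition state proved 0.21 Å too long.

Next come the energies. Unless something else is named, barriers are counted from the separated molecules and given in electronic energy, in the gas phase, at ωB97M-V/def2-TZVP//B3LYP-D3(BJ)/def2-SVP. What does it cost to bend the two partners, and what comes back once they touch? The 20.1 kcal/mol of electronic energy to distort partner A, the 6.1 kcal/mol of electronic energy to distort partner B and the electronic interaction energy of -15.5 kcal/mol between them add up to the barrier of 10.7 kcal/mol in electronic energy above the separated molecules at B3LYP-D3(BJ)/def2-SVP in the gas phase. Look at the frontier orbitals as well: the gap from the HOMO of partner B to the LUMO of partner A at B3LYP-D3(BJ)/def2-SVP, 6.3 eV, is larger than the gap from the HOMO of partner A to the LUMO of partner B at B3LYP-D3(BJ)/def2-SVP, 5.0 eV.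

And the height of the pass? The calculation arrives at a barrier of 16.2 kcal/mol in electronic energy above the separated molecules at ωB97M-V/def2-TZVP//B3LYP-D3(BJ)/def2-SVP in the gas phase.

The blind forecast of 23.5 kcal/mol for the barrier in electronic energy above the separated molecules at ωB97M-V/def2-TZVP//B3LYP-D3(BJ)/def2-SVP in the gas phase proved 7.3 kcal/mol too high.

Beyond the pass lies a -28.5 kcal/mol reaction energy in electronic energy between the separate, relaxed molecules of the two sides at ωB97M-V/def2-TZVP//B3LYP-D3(BJ)/def2-SVP in the gas phase.

One question remains, the look of the transition state. The bond orders are of Wiberg's kind, in the IAO basis and the charges are IAO charges, at B3LYP-D3(BJ)/def2-SVP. At the saddle point you see N6-C8 with a bond order of 0.38 at the transition state and N5-C1 with a bond order of 0.32. The bonds of the starting molecules stand at N6-N3 with a bond order of 1.39, C8-C1 with a bond order of 1.50 and N5-N3 with a bond order of 2.12. Now the progress of the new bonds: N6-C8 has made 39% of its change in bond order, and N5-C1 has made 33% of its change in bond order. The two forming bonds have made 36% of their change in bond order on average, and the calculation adds a synchronicity of 0.92 at the transition state.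

The blind forecast that the transition state would be early holds: the saddle point is early.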